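Begin at the reactant end of the path, before any bond has started to change. Two molecules stand there, and you can read the whole change from one line: `O=[C:1]=[C:7](Cl)Cl.COC(OC)[CH:6]=[O:9]>>COC(OC)[C@@H:6]1[C:7](Cl)(Cl)[C:1](=O)[O:9]1`. As drawn, from left to right, this step is a [2+2] cycloaddition of a ketene with a carbonyl compound to a beta-lactone.

Now take the structures one at a time, and keep your eye on the labels. What is the molecule on the left? It is the ketene `O=[C:1]=[C:7](Cl)Cl`. C1 carries a double bond to its oxygen and a double bond to C7, and these are the only two neighbours of C1. C7 bears two chlorine atoms, and you will find no hydrogen on it.

And the molecule on the right? It is the aldehyde `COC(OC)[CH:6]=[O:9]`. C6 has a double bond to O9 and carries one hydrogen. Its third neighbour is a carbon that bears two methoxy groups and a hydrogen, which gives you a dimethoxymethyl group right next to the reacting carbon.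

Which bonds have to change? Compare the two sides, atom by atom. The chlorine-bearing carbon of the ketene ends up bonded to the carbon of the aldehyde: C7-C6 forms. The other ketene carbon ends up bonded to the aldehyde oxygen: C1-O9 forms. Those are the two new bonds. The two double bonds of the reacting partners each give way as well: C7-C1 drops to a single bond, and C6-O9 drops to a single bond.

What do you hold at the far end of the path? The product is `COC(OC)[C@H:6]1[O:9][C:1](=O)[C:7]1(Cl)Cl`, and it contains a four-membered ring. Walk round that ring with the labels: O9 is bonded to C1, C1 to C7, C7 to C6, and C6 back to O9. C1 keeps its oxygen as a carbonyl group, now inside the lactone. C7 keeps both chlorine atoms and stands between C1 and C6. C6 keeps its hydrogen and the dimethoxymethyl group, and the product is drawn with one defined configuration at C6. The two methoxy groups stay as they were, outside the ring.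

So four bonds change in this step, and two of them are new.

At B3LYP-D3(BJ)/def2-SVP in the gas phase: electronic energies, counted from the complex of the two partners; a bond's progress is the share made of its change in Wiberg bond order between the path's two ends. 19.1 kcal/mol up to the saddle point, -35.5 kcal/mol from end to end of the path. The saddle point has C7-C6 at 2.64 Å (bond order 0.23) and C1-O9 at 1.57 Å (bond order 0.64). On the mean the two forming bonds have come 42% of their way at the saddle point; the 342 steps of its class computed alike show a median of 34%, eight of ten between 29% and 41%: this step lies at the upper edge of that span, within a point of its end. Cut in two at their median reaction energy, -30.7 kcal/mol, these steps part so: the more downhill half has its saddle points at a median of 32%, the other half at 36%: 4 points apart, the more downhill half the less far along, but step by step the tie is weak (a correlation of +0.33 between reaction energy and progress; under +0.50): in this class the two halves do not part clearly; this step is of the more downhill half. Its class beside two others computed alike, in the order of their median reaction energies; each gives that median and the median of how far the bonds have come at the saddle points: a Diels-Alder reaction, 3,848 steps: -34.9 kcal/mol, 35%; this step's class, 342 steps: -30.7 kcal/mol, 34%; a Cope rearrangement, 509 steps: -2.0 kcal/mol, 49%. In this step's class the bonds have come within 7 points of the class's median in eight of ten or more of the steps: so much to allow for on a next step of the class.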